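The ring to watch is the one the reacting atoms form at the saddle point of `COC(=O)[C:6](C)=[N+:3]=[N-:8].CCC[C:4]#[C:5]C>>CCC[C:4]1=[C:5](C)[N:8]=[N:3][C@:6]1(C)C(=O)OC`: C6, N3, N8, C5 and C4, five atoms. On the left, C6 carries a methyl group and the ester group and is bonded to N3, and N8 stands at the end of the diazo unit. The partner has a triple bond between C4 and C5, with a propyl chain on C4 and a methyl group on C5. Two bonds form, C6-C4 and N8-C5. C6-N3 drops to a single bond and C4-C5 drops to a double bond. The product `CCC[C:4]1=[C:5](C)[N:8]=[N:3][C@:6]1(C)C(=O)OC` is a five-membered ring in which C6 carries its methyl group and its ester group. The step drawn here, read from left to right, is a 1,3-dipolar cycloaddition of a diazo compound to an alkyne.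

The saddle point and the minima on both sides were optimised at B3LYP-D3(BJ)/def2-SVP. Every other level here is a single-point energy on those same geometries. A barrier in a paper is a barrier at some level, and that raises plain questions for anyone reading one. How far does this number differ from level to level on these geometries? Which way does each shift go, and what does the dispersion term do?

What follows is electronic energy at B3LYP-D3(BJ)/def2-SVP in the gas phase, with each barrier counted from the separated molecules, wherever nothing else is named. Start with the dispersion question: at B3LYP-D3(BJ)/def2-SVP, in electronic energy, the D3(BJ) dispersion term lowers the barrier, counted from the separated molecules, by 11.0 kcal/mol. Next in line, in electronic energy in the gas phase, the change from B3LYP-D3(BJ)/def2-SVP to PBE0-D3(BJ)/def2-SVP//B3LYP-D3(BJ)/def2-SVP moves the barrier, counted from the separated molecules, by 0.1 kcal/mol: the two values count as about the same. Two levels of one family come after that, differing in their basis sets. For the first of them, in electronic energy in the gas phase, the change from B3LYP-D3(BJ)/def2-SVP to M06-2X/6-31G(d)//B3LYP-D3(BJ)/def2-SVP raises the barrier, counted from the separated molecules, by 2.8 kcal/mol. For the second, in electronic energy in the gas phase, the change from B3LYP-D3(BJ)/def2-SVP to M06-2X/6-311+G(d,p)//B3LYP-D3(BJ)/def2-SVP raises the barrier, counted from the separated molecules, by 4.4 kcal/mol. Finally, in electronic energy in the gas phase, the change from B3LYP-D3(BJ)/def2-SVP to ωB97X-D/def2-TZVP//B3LYP-D3(BJ)/def2-SVP raises the barrier, counted from the separated molecules, by 7.1 kcal/mol.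

Now the barriers themselves, in the same order. The starting value is a 14.6 kcal/mol barrier in electronic energy above the separated molecules at B3LYP-D3(BJ)/def2-SVP in the gas phase. Leaving out the dispersion term, the calculation has a 25.6 kcal/mol barrier in electronic energy above the separated molecules at B3LYP/def2-SVP//B3LYP-D3(BJ)/def2-SVP in the gas phase. The next entry is a 14.7 kcal/mol barrier in electronic energy above the separated molecules at PBE0-D3(BJ)/def2-SVP//B3LYP-D3(BJ)/def2-SVP in the gas phase. The family of two opens with a 17.4 kcal/mol barrier in electronic energy above the separated molecules at M06-2X/6-31G(d)//B3LYP-D3(BJ)/def2-SVP in the gas phase. Its second member shows a 19.0 kcal/mol barrier in electronic energy above the separated molecules at M06-2X/6-311+G(d,p)//B3LYP-D3(BJ)/def2-SVP in the gas phase. The series closes with a 21.7 kcal/mol barrier in electronic energy above the separated molecules at ωB97X-D/def2-TZVP//B3LYP-D3(BJ)/def2-SVP in the gas phase.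

What about the product side of the step? Here are the reaction energies, again in that order. The opening pair is a reaction energy of -47.2 kcal/mol in electronic energy between the separate, relaxed molecules of the two sides at B3LYP-D3(BJ)/def2-SVP in the gas phase and a reaction energy of -35.3 kcal/mol in electronic energy between the separate, relaxed molecules of the two sides at B3LYP/def2-SVP//B3LYP-D3(BJ)/def2-SVP in the gas phase. Then come a reaction energy of -54.9 kcal/mol in electronic energy between the separate, relaxed molecules of the two sides at PBE0-D3(BJ)/def2-SVP//B3LYP-D3(BJ)/def2-SVP in the gas phase and a reaction energy of -52.5 kcal/mol in electronic energy between the separate, relaxed molecules of the two sides at M06-2X/6-31G(d)//B3LYP-D3(BJ)/def2-SVP in the gas phase. The closing pair is a reaction energy of -48.0 kcal/mol in electronic energy between the separate, relaxed molecules of the two sides at M06-2X/6-311+G(d,p)//B3LYP-D3(BJ)/def2-SVP in the gas phase and a reaction energy of -48.0 kcal/mol in electronic energy between the separate, relaxed molecules of the two sides at ωB97X-D/def2-TZVP//B3LYP-D3(BJ)/def2-SVP in the gas phase.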